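`C1[CH:3](CCCC1)[C:6]([NH:7][c:4]1c(nc(c[cH:5]1)N(CC)CC)N(CC)CC)=[O:2]`

On one side of C6-N7, the carbon C6 carries the carbonyl oxygen O2 and, through C3, a cyclohexyl ring; on the other side, N7 carries H7 and, through C4, an aromatic ring. That ring is a pyridine, with a diethylamino group on the carbon beside C4 and another on the far side of the ring nitrogen. Here is the molecule: `C1[CH:3](CCCC1)[C:6]([NH:7][c:4]1c(nc(c[cH:5]1)N(CC)CC)N(CC)CC)=[O:2]`. The moving part is C6-N7, the bond joining the carbonyl carbon to the nitrogen that bears the ring. The motion is a turn about the carbon-nitrogen bond of an N-aryl amide. Note to self: nothing gets made or cut, and start and end are drawn alike. A neural network potential named OrbMol v2 provided the energies and geometries.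

The forecaster saw the structures, the kind of step and a remark on the starting form, and no number. It took C6-N7 for a real amide bond, held by the lone pair of N7 spilling into the carbonyl, and it read the start as the usual trans secondary amide. It reasoned that the diethylamino group beside C4 would push the ring out of the amide plane, and that this electron-rich ring was a poor acceptor anyway, leaving the barrier only a little under that of a simple alkyl amide. It judged that branching at C3 strained the planar start more than the saddle, which offset any increase slightly. It placed the end, the cis form with the ring beside the cyclohexyl group, above the start, citing contact between those groups and the lost amide alignment, while H7 could still lean toward the neighbouring amine nitrogen in either form. At the saddle, it pictured the lone pair of N7 turned orthogonal to the carbonyl and the nitrogen going pyramidal, with C6-N7 stretching.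

Gas-phase electronic energy is meant, measured from the starting minimum. The computation yields a 15.8 kcal/mol barrier and a barrier of 17.8 kcal/mol for the way back. The path was traced from one initial conformer. The second minimum sits 2.0 kcal/mol below the first. The guess of 16.5 kcal/mol for the barrier was 0.7 kcal/mol too high. On end minus start the forecaster offered 3.5 kcal/mol, which is 5.5 kcal/mol too high.

Now the geometry, torsions first. The side of O2 is held by C4 in the first minimum and by H7 in the second minimum. The torsion angle O2-C6-N7-H7 passes from about -175° in the first minimum to 65° in the transition structure and to about 5° in the second minimum. The torsion angle O2-C6-N7-C4 passes from about 0° in the first minimum to -57° at the saddle point and to about 170° in the second minimum. At the saddle point both groups on N7 lean toward O2, one on each face of the carbonyl plane. The angle sum at N7 reads about 335° in the transition state, against 360° in the first minimum and 359° in the second minimum. C6-N7 goes from 1.37 Å through 1.45 Å in the transition structure to 1.37 Å. The guess for the axis at the saddle point, 1.44 Å, came out 0.01 Å too short.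

The neighbours join in as well. A turn about C4-N7 comes with the motion. The twist about C4-N7 (zero when flat) goes from about 75° in the first minimum to about 25° at the saddle and to about 75° in the second minimum. A turn about C6-C3 comes with the motion. In the first minimum C6-C3 is 1.52 Å, at the saddle point 1.51 Å, in the second minimum 1.52 Å.

A loose end for the notes. Only one of the two ways over the top was calculated. And a word on where these figures come from. OrbMol v2 aims to copy ωB97M-V with def2-TZVPD.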